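`C=[C:3]([N:6]=[CH2:7])[C:4](C)=O`

How does the acetyl group get from C3 across to N6 in this rearrangement, and how high is the climb?

Good question. The patient way in is to start at the reactant end of the path and read the drawing. The reactant is `C=[C:3]([N:6]=[CH2:7])[C:4](C)=O`. C3 holds three neighbours: a methylene carbon joined by a double bond, the nitrogen N6, and the carbonyl carbon C4 of the acetyl group. N6 in turn is double-bonded to the methylene carbon C7. So at this end the acetyl group is bonded to carbon, and C7 has no bond to C3.

Now the other side, `C=[C:3]1[N:6]([C:4](C)=O)[CH2:7]1`. Here C4 is bonded to N6, and C3, N6 and C7 make up a three-membered ring. The methylene double bond on C3 is still there, outside the ring. Comparing the two drawings atom by atom, you can list the changes yourself: C3-C7 forms, C4-N6 forms, C4-C3 breaks, and C7-N6 drops to a single bond. That makes two new bonds and one lost. So C4 changes partner from C3 to N6, and C7 ends up bonded to C3 as well as N6.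

Before we walk the path, two conventions. Unless something else is named, an energy here is an electronic energy at B3LYP-D3(BJ)/def2-SVP in the gas phase, and a barrier is counted from the minimum at the reactant end of the path. And by bond order is meant the Wiberg bond order in the IAO basis. The path has a single stage. At the transition state the reacting atoms form a ring of four atoms.

Take C3 and C7, with C4 beside them: at 24% of the stretch of the path in which the bonds change the electronic energy at B3LYP-D3(BJ)/def2-SVP in the gas phase is 71.2 kcal/mol above the minimum at the reactant end of the path, with C3-C7 at 1.80 Å (bond order 0.40), C4-N6 at 2.20 Å (0.08), C4-C3 at 1.52 Å (0.88).

Now go on up the path to the saddle point. Where does the transition state lie? The transition state comes at 48% of the stretch of the path in which the bonds change. How much of the change in bond order has been made there? The three forming and breaking bonds have made 44% of their change in bond order at the transition state, on average: by that measure (under 40% early, over 60% late) it is central; where it lies on the way, in per cent of the stretch, is another measure. The climb to that saddle point is a barrier in electronic energy above the minimum at the reactant end of the path at B3LYP-D3(BJ)/def2-SVP in the gas phase that comes to 80.9 kcal/mol, and beside it stands a barrier in electronic energy above the minimum at the reactant end of the path at ωB97M-V/def2-TZVP//B3LYP-D3(BJ)/def2-SVP in the gas phase that comes to 82.8 kcal/mol.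

Which of the two new bonds has come further there? C3-C7 is further along than C4-N6 at the transition state. And the bond that breaks, C4-C3? At the transition state, C4-C3 is less advanced than C3-C7. Do these bonds change together or one after the other? Along the path C4-N6 lags behind C3-C7, and along the path C4-C3 lags behind C3-C7.

Keep your eye on C4 and N6 now, the pair that holds the acetyl group in its new place: at 99% of the stretch of the path in which the bonds change the electronic energy at B3LYP-D3(BJ)/def2-SVP in the gas phase is 25.6 kcal/mol above the minimum at the reactant end of the path, with C3-C7 at 1.44 Å (bond order 1.01), C4-N6 at 1.49 Å (0.92), C4-C3 at 2.14 Å (0.06). The point at 99% of that stretch is not the path's end: its energy stands 16.9 kcal/mol above the minimum at the product end of the path. The reaction carries an 8.7 kcal/mol reaction energy in electronic energy between the minima at the two ends of the path at B3LYP-D3(BJ)/def2-SVP in the gas phase.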